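The reactant end of this path holds two partners, each with its bonds as drawn: `FC(F)C#[N+][S-]` and `N#CC/N=C/c1ccccc1`. The reaction as a whole reads `FC(F)[C:4]#[N+:6][S-:2].N#CC/[N:1]=[CH:7]/c1ccccc1>>N#CC[N:1]1[S:2][N:6]=[C:4](C(F)F)[C@@H:7]1c1ccccc1`. As drawn, from left to right, this step is a 1,3-dipolar cycloaddition of a nitrile sulfide to an imine. This way round is computed here as a rival to the other one; whether partners of these two kinds take it in an experiment is not said here.

In the nitrile sulfide, C4 bears the difluoromethyl group and is drawn with a triple bond to N6. S2 is bonded to N6; N6 carries a formal positive charge and S2 a formal negative charge. In the imine, N1 and C7 share a double bond. C7 carries a phenyl group and one hydrogen, and N1 carries a cyanomethyl group, whose cyano group is drawn alike on both sides of the arrow.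

Two bonds form in this step. C4-C7 is a new bond that joins the two carbon atoms, and S2-N1 is a new bond that joins the sulfur to the imine nitrogen. C7-N1 drops to a single bond. C4-N6 is drawn triple on the left and double on the right. The product as drawn has a five-membered ring. Its ring atoms run N1, S2, N6, C4, C7. What the drawing leaves open is where the energy peaks along the path, how high that peak stands, and how far the bond changes have come there.

Two conventions hold for the account of the path. Energies are given in electronic energy at B3LYP-D3(BJ)/def2-SVP in the gas phase, unless something else is named, and a barrier is counted from the complex of the two partners. Bond orders are Wiberg bond orders in the IAO basis and charges are IAO charges.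

The atoms to watch along the path are C4 and C7 on one side, S2 and N1 on the other. 3% into the stretch of the path in which the bonds change, the electronic energy at B3LYP-D3(BJ)/def2-SVP in the gas phase stands at 7.9 kcal/mol above the complex of the two partners; C4-C7 is 2.56 Å long (bond order 0.05), S2-N1 is 2.86 Å long (0.05).

Where does the transition state lie? The transition state comes at 44% of the stretch of the path in which the bonds change. How high does it stand? The climb comes out as a 16.5 kcal/mol barrier in electronic energy above the complex of the two partners at B3LYP-D3(BJ)/def2-SVP in the gas phase. Beside it stands an 18.3 kcal/mol barrier in electronic energy above the complex of the two partners at ωB97M-V/def2-TZVP//B3LYP-D3(BJ)/def2-SVP in the gas phase. How far have the bond changes come at that saddle point? Judged by how far the bond changes have come at the transition state, 37% on average (under 40% early, over 60% late), the transition state is early; the per cent of the stretch says where it lies on the way, which is another measure. The path has a single stage.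

Then come the same two bonds, C4-C7 and S2-N1, on the product side of the saddle point. 76% into the stretch of the path in which the bonds change, the electronic energy at B3LYP-D3(BJ)/def2-SVP in the gas phase stands at 1.8 kcal/mol above the complex of the two partners; C4-C7 is 1.62 Å long (bond order 0.87), S2-N1 is 2.26 Å long (0.70). At 76% of that stretch the path is not yet at its end: the energy there lies 20.1 kcal/mol above the minimum at the product end of the path. The calculation gives a reaction energy in electronic energy between the minima at the two ends of the path at B3LYP-D3(BJ)/def2-SVP in the gas phase that comes to -18.3 kcal/mol. With the geometries unchanged, a better level, ωB97M-V/def2-TZVP, gives this step a reaction energy of -31.2 kcal/mol.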